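Two new bonds have to be made in `C/[CH:2]=[CH:1]/[CH:9]=[CH:6]/C.COC(=O)OC[CH:5]=[O:7]>>COC(=O)OC[C@@H:5]1[C@H:2](C)[CH:1]=[CH:9][C@H:6](C)[O:7]1`, namely C2-C5 and C6-O7. What else has to change on the way to the product? C5-O7 drops to a single bond. C2-C1 drops to a single bond, C9-C6 drops to a single bond, and C1-C9 rises to a double bond. Now look at the substituents: C2 and C6 each carry a methyl group, and C5 carries the methylene group that links it to the carbonate. Follow the atoms around and you will see that the product has a ring of six atoms: O7, C5, C2, C1, C9 and C6. The step drawn here, read from left to right, is a hetero-Diels-Alder reaction of a diene with a heterodienophile.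

Where do the structures come from? The saddle point and the minima on both sides were optimised at B3LYP-D3(BJ)/def2-SVP, in the gas phase. At the saddle point the reacting atoms form a ring of six atoms, and its shape is endo. That leaves two open questions for you. How high is the barrier, and how far does the number differ from level to level? What follows is electronic energy at B3LYP-D3(BJ)/def2-SVP in the gas phase, with each barrier counted from the separated molecules, wherever nothing else is named.

Start with the level of the optimisation, where the calculation finds a barrier of 14.3 kcal/mol in electronic energy above the separated molecules at B3LYP-D3(BJ)/def2-SVP in the gas phase. Each of the other levels is a single point on those same structures. Take them in turn, and you meet a barrier of 25.6 kcal/mol in electronic energy above the separated molecules at B3LYP/6-31G(d)//B3LYP-D3(BJ)/def2-SVP in the gas phase. What does the next level give? Here you read a barrier of 17.0 kcal/mol in electronic energy above the separated molecules at PBE0-D3(BJ)/def2-TZVP//B3LYP-D3(BJ)/def2-SVP in the gas phase. And the last one? It comes to a barrier of 20.1 kcal/mol in electronic energy above the separated molecules at ωB97X-D/6-311+G(d,p)//B3LYP-D3(BJ)/def2-SVP in the gas phase.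

Now turn to the two ends of the path, with the same levels in the same order. The level of the optimisation gives a -27.2 kcal/mol reaction energy in electronic energy between the separate, relaxed molecules of the two sides at B3LYP-D3(BJ)/def2-SVP in the gas phase. Next comes a -18.9 kcal/mol reaction energy in electronic energy between the separate, relaxed molecules of the two sides at B3LYP/6-31G(d)//B3LYP-D3(BJ)/def2-SVP in the gas phase. The third entry is a -29.8 kcal/mol reaction energy in electronic energy between the separate, relaxed molecules of the two sides at PBE0-D3(BJ)/def2-TZVP//B3LYP-D3(BJ)/def2-SVP in the gas phase. The last is a -28.6 kcal/mol reaction energy in electronic energy between the separate, relaxed molecules of the two sides at ωB97X-D/6-311+G(d,p)//B3LYP-D3(BJ)/def2-SVP in the gas phase.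

Back to the saddle point: how large is the gap between each single-point barrier and the barrier of the optimisation level? Keep the same order. With B3LYP-D3(BJ)/def2-SVP as the reference, B3LYP/6-31G(d)//B3LYP-D3(BJ)/def2-SVP gives a barrier, counted from the separated molecules, that is 11.3 kcal/mol higher, in electronic energy in the gas phase. Moving to the next level, with B3LYP-D3(BJ)/def2-SVP as the reference, PBE0-D3(BJ)/def2-TZVP//B3LYP-D3(BJ)/def2-SVP gives a barrier, counted from the separated molecules, that is 2.7 kcal/mol higher, in electronic energy in the gas phase. And for the last of the three, with B3LYP-D3(BJ)/def2-SVP as the reference, ωB97X-D/6-311+G(d,p)//B3LYP-D3(BJ)/def2-SVP gives a barrier, counted from the separated molecules, that is 5.8 kcal/mol higher, in electronic energy in the gas phase.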